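Could you walk me through this step, `O(C[CH:7]=[CH2:3])c1[c:5]cc(cc1[C@]1(O)C(=O)Nc2c1ccc(C(F)(F)F)c2)C>>c1(C)cc(c2OC[CH:7][CH2:3][c:5]2c1)[C@@]1(O)c2ccc(cc2NC1=O)C(F)(F)F`, and tell me how high its barrier is?

Gladly, and we begin with the bonds. C3-C5 forms, and C3-C7 falls to a single bond. No bond is drawn as breaking. Now look at what surrounds these atoms. C5 is the carbon with the open valence in the methyl-bearing benzene ring, and its neighbour in that ring carries the ether oxygen. That oxygen is joined to a methylene group, the methylene group is joined to C7, and C7 is double-bonded to the terminal carbon C3. On its other side, the oxygen-bearing ring carbon has a neighbour that holds a five-membered lactam ring with a hydroxy group, fused to a second benzene ring with a trifluoromethyl group. In the product, C3 is bonded to C5, the new ring contains the ether oxygen, and the unpaired electron sits on C7.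

What happens here is a closure of a six-membered ring by an aryl radical at an allyl group.

What does the transition state look like? How close are C3 and C5 there, and what has become of C3-C7? The optimised structure shows C3-C5 measuring 2.33 Å at the saddle and a C3-C7 distance of 1.34 Å in the transition state. The reactant has a C3-C7 length of 1.32 Å at the reactant end. The product has C3-C7 measuring 1.49 Å at the end of the path and a C3-C5 distance of 1.51 Å at the path's end.

How high is the barrier, and where does the step finish? For these energies, numbers mean gas-phase free energy (low modes after Grimme, at 298 K and 1 atm), measured from the minimum on the reactant side. Both energies and geometries stem from OrbMol v2, a neural network potential. The calculation shows a 6.0 kcal/mol barrier for this ring closure. The step comes with a -37.9 kcal/mol reaction energy from start to end of the path. A single initial conformer stands behind the barrier. The potential imitates ωB97M-V/def2-TZVPD.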